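The bonds to make and break stand in `Fc1c(F)c(F)c(-c2cc[n:8]cc2)c(F)c1F.[CH2:2]1[O:4][O:3]1>>Fc1c(F)c(F)c(-c2cc[n+:8]([O-:4])cc2)c(F)c1F.[CH2:2]=[O:3]`: N8-O4 forms, O4-O3 breaks and O4-C2 breaks. The step drawn here, read from left to right, is an oxidation of a pyridine at nitrogen to its N-oxide by a dioxirane.

I read the left side. N8 sits in a six-membered ring, and the carbon opposite N8 carries a second ring with five fluorines on it. The partner is a three-membered ring of C2, O3 and O4. O4 has to leave that ring and end up on N8. On the right, N8 carries a formal plus charge and O4 a formal minus charge. O3 stays on C2, and O3-C2 rises to a double bond. That settles the bookkeeping: two bonds break and one forms.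

The structures stop there. They tell me which atoms change partners, and they give me no height. The calculation located the saddle point and the minima on both sides at B3LYP-D3(BJ)/def2-SVP. Every other level is a single point on those geometries. So I put my questions. How high is the barrier at the geometry's own level? What number does each other level give for this saddle point? What does each give for the reaction energy? How far does each barrier stand from the geometry's own level, and in which direction?

What follows is electronic energy at B3LYP-D3(BJ)/def2-SVP in the gas phase, with each barrier counted from the separated molecules, wherever nothing else is named. I start from the saddle point as computed, with a barrier that comes to 11.3 kcal/mol above the separated molecules, in electronic energy at B3LYP-D3(BJ)/def2-SVP in the gas phase. Now the single points, one by one. Next comes a barrier that comes to 11.7 kcal/mol above the separated molecules, in electronic energy at B3LYP-D3(BJ)/def2-TZVP//B3LYP-D3(BJ)/def2-SVP in the gas phase. The calculation then has a barrier that comes to 25.4 kcal/mol above the separated molecules, in electronic energy at M06-2X/6-31G(d)//B3LYP-D3(BJ)/def2-SVP in the gas phase. Beside it stands a barrier that comes to 25.6 kcal/mol above the separated molecules, in electronic energy at M06-2X/def2-TZVP//B3LYP-D3(BJ)/def2-SVP in the gas phase. Last in the row is a barrier that comes to 15.8 kcal/mol above the separated molecules, in electronic energy at PBE0-D3(BJ)/def2-TZVP//B3LYP-D3(BJ)/def2-SVP in the gas phase.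

Now the other end of the path. What does the step release between its two sides? I start with a reaction energy that comes to -35.3 kcal/mol between the separate, relaxed molecules of the two sides, in electronic energy at B3LYP-D3(BJ)/def2-SVP in the gas phase. Next comes a reaction energy that comes to -33.5 kcal/mol between the separate, relaxed molecules of the two sides, in electronic energy at B3LYP-D3(BJ)/def2-TZVP//B3LYP-D3(BJ)/def2-SVP in the gas phase. The calculation then has a reaction energy that comes to -24.9 kcal/mol between the separate, relaxed molecules of the two sides, in electronic energy at M06-2X/6-31G(d)//B3LYP-D3(BJ)/def2-SVP in the gas phase. Beside it stands a reaction energy that comes to -27.1 kcal/mol between the separate, relaxed molecules of the two sides, in electronic energy at M06-2X/def2-TZVP//B3LYP-D3(BJ)/def2-SVP in the gas phase. Last in the row is a reaction energy that comes to -31.1 kcal/mol between the separate, relaxed molecules of the two sides, in electronic energy at PBE0-D3(BJ)/def2-TZVP//B3LYP-D3(BJ)/def2-SVP in the gas phase.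

Now I hold each barrier against the geometry's own level, in the order I took them. For the first of the single points, in electronic energy in the gas phase, the change from B3LYP-D3(BJ)/def2-SVP to B3LYP-D3(BJ)/def2-TZVP//B3LYP-D3(BJ)/def2-SVP moves the barrier, counted from the separated molecules, by 0.4 kcal/mol: the two values count as about the same. For the second, in electronic energy in the gas phase, the change from B3LYP-D3(BJ)/def2-SVP to M06-2X/6-31G(d)//B3LYP-D3(BJ)/def2-SVP raises the barrier, counted from the separated molecules, by 14.1 kcal/mol. For the third, in electronic energy in the gas phase, the change from B3LYP-D3(BJ)/def2-SVP to M06-2X/def2-TZVP//B3LYP-D3(BJ)/def2-SVP raises the barrier, counted from the separated molecules, by 14.3 kcal/mol. And for the fourth, in electronic energy in the gas phase, the change from B3LYP-D3(BJ)/def2-SVP to PBE0-D3(BJ)/def2-TZVP//B3LYP-D3(BJ)/def2-SVP raises the barrier, counted from the separated molecules, by 4.5 kcal/mol. Outside that comparison, ωB97M-V/def2-TZVP, which benchmarks usually find more accurate, gives this step a barrier of 22.2 kcal/mol and a reaction energy of -27.4 kcal/mol on the same geometries.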